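Which bonds have to be made and broken in `O=[N+]([O-])c1ccc(-c2ccc[n:5][c:2]2[N:3]=[N+:8]=[N-:7])cc1>>O=[N+]([O-])c1ccc(-c2ccc[n:5]3[n:7][n:8][n:3][c:2]23)cc1`? Start with the labels. N7, the end atom of the azide chain N3, N8, N7 on C2, is the atom that reaches the ring nitrogen N5, and N5-N7 forms. No bond has to break. C2-N3 gains double-bond character, and the order of N8-N7 goes down. The product as drawn carries a new five-membered ring fused to the pyridine ring, and the nitrophenyl group stays in its place on the carbon next to C2.

The step drawn here, read from left to right, is an azide-tetrazole ring closure.

Before trusting any energy, a sceptic asks where the structures come from. The saddle point and the minima on both sides were optimised at B3LYP-D3(BJ)/def2-SVP, and every other level here is a single point on those geometries. Two questions stay open. How high is the barrier at each level? And how far does each level stand from the one that supplied the geometries?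

Unless something else is named, an energy here is an electronic energy at B3LYP-D3(BJ)/def2-SVP in the gas phase, and a barrier is counted from the reactant at its lowest located minimum. On that footing, the step has to pass a barrier in electronic energy above the reactant at its lowest located minimum at B3LYP-D3(BJ)/def2-SVP in the gas phase that comes to 19.5 kcal/mol. What do the single points say? One of them yields a barrier in electronic energy above the reactant at its lowest located minimum at B3LYP/6-31G(d)//B3LYP-D3(BJ)/def2-SVP in the gas phase that comes to 17.6 kcal/mol. With the basis set changed, the calculation has a barrier in electronic energy above the reactant at its lowest located minimum at B3LYP/def2-SVP//B3LYP-D3(BJ)/def2-SVP in the gas phase that comes to 20.1 kcal/mol. A different functional on that basis set brings a barrier in electronic energy above the reactant at its lowest located minimum at ωB97X-D/def2-SVP//B3LYP-D3(BJ)/def2-SVP in the gas phase that comes to 21.2 kcal/mol. The remaining single point comes out with a barrier in electronic energy above the reactant at its lowest located minimum at ωB97M-V/def2-TZVP//B3LYP-D3(BJ)/def2-SVP in the gas phase that comes to 19.7 kcal/mol.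

Now the two ends of the step, since a barrier alone leaves them unknown. The optimised structures carry a reaction energy in electronic energy between the separate, relaxed molecules of the two sides at B3LYP-D3(BJ)/def2-SVP in the gas phase that comes to -0.7 kcal/mol. The single points bring a reaction energy in electronic energy between the separate, relaxed molecules of the two sides at B3LYP/6-31G(d)//B3LYP-D3(BJ)/def2-SVP in the gas phase that comes to -3.3 kcal/mol, then a reaction energy in electronic energy between the separate, relaxed molecules of the two sides at B3LYP/def2-SVP//B3LYP-D3(BJ)/def2-SVP in the gas phase that comes to -0.2 kcal/mol. The remaining two bring a reaction energy in electronic energy between the separate, relaxed molecules of the two sides at ωB97X-D/def2-SVP//B3LYP-D3(BJ)/def2-SVP in the gas phase that comes to -4.3 kcal/mol, then a reaction energy in electronic energy between the separate, relaxed molecules of the two sides at ωB97M-V/def2-TZVP//B3LYP-D3(BJ)/def2-SVP in the gas phase that comes to -5.3 kcal/mol.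

What is the gap for each level, counted against the geometry's own? Taking the levels in the same order, in electronic energy in the gas phase, the change from B3LYP-D3(BJ)/def2-SVP to B3LYP/6-31G(d)//B3LYP-D3(BJ)/def2-SVP lowers the barrier, counted from the reactant at its lowest located minimum, by 1.9 kcal/mol. For the dispersion term alone, at B3LYP-D3(BJ)/def2-SVP, in electronic energy, the D3(BJ) dispersion term moves the barrier, counted from the reactant at its lowest located minimum, by 0.6 kcal/mol, which counts as about the same. Next in that order, in electronic energy in the gas phase, the change from B3LYP-D3(BJ)/def2-SVP to ωB97X-D/def2-SVP//B3LYP-D3(BJ)/def2-SVP raises the barrier, counted from the reactant at its lowest located minimum, by 1.6 kcal/mol. Last, in electronic energy in the gas phase, the change from B3LYP-D3(BJ)/def2-SVP to ωB97M-V/def2-TZVP//B3LYP-D3(BJ)/def2-SVP moves the barrier, counted from the reactant at its lowest located minimum, by 0.1 kcal/mol, which counts as about the same.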